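At the reactant end of the path there are two separate molecules, and I start by reading them as drawn. One is the azide `Clc1ccc([N:8]=[N+:7]=[N-:4])cc1`, the other is the five-membered cyclic ether `C1C[CH:1]=[CH:5]O1`. In the azide, N8 carries the benzene ring, with the chlorine on the opposite ring carbon; N7, the middle nitrogen, has the formal plus charge, and N4, at the open end of the chain, has the formal minus charge. In the ether, C1 and C5 share the only carbon-carbon double bond, C5 is bonded to the ring oxygen, and C1 is bonded to a ring methylene.

Drawn as a whole, the step is `Clc1ccc([N:8]=[N+:7]=[N-:4])cc1.C1C[CH:1]=[CH:5]O1>>Clc1ccc([N:8]2[N:7]=[N:4][C@@H:5]3OCC[C@H:1]23)cc1`. The step drawn here, read from left to right, is a 1,3-dipolar cycloaddition of an azide to an alkene.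

Reading across the arrow, two bonds must form: N8-C1 and N4-C5. C1-C5 drops to a single bond, and so does N8-N7. No atom leaves, so everything in the two starting molecules ends up in one. The drawn product carries a new ring of five atoms, fused onto the oxygen ring, and the chlorine and the benzene ring come through untouched. Anyone planning this reaction has two matters to settle: how high the climb is, and where along the path the top lies.

To follow the path, the terms need fixing. Here the level is B3LYP-D3(BJ)/def2-SVP in the gas phase, energies are told in electronic energy and a barrier is measured from the complex of the two partners, save where something else is named. Charges are IAO charges and bond orders are Wiberg bond orders in the IAO basis.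

Now take the two pairs of atoms that have to join, N8 with C1 and N4 with C5. 23% of the way along the stretch of the path in which the bonds change, the electronic energy at B3LYP-D3(BJ)/def2-SVP in the gas phase lies 18.8 kcal/mol above the complex of the two partners; N8-C1 measures 2.36 Å (bond order 0.15), N4-C5 measures 2.34 Å (0.17). N7 stays in the middle of the chain, bonded to both N8 and N4.

Where does the transition state lie? The transition state is reached at 41% of the stretch of the path in which the bonds change. How high is that point? The calculation gives a barrier of 21.4 kcal/mol in electronic energy above the complex of the two partners at B3LYP-D3(BJ)/def2-SVP in the gas phase. Right beside it stands a barrier of 26.2 kcal/mol in electronic energy above the complex of the two partners at ωB97M-V/def2-TZVP//B3LYP-D3(BJ)/def2-SVP in the gas phase. Is this transition state early or late? Early or late is judged here by the bond orders: on average the two forming bonds have come 34% of their way at the transition state (early under 40%, late over 60%), which makes it early; the place on the way, in per cent of the stretch, is a second measure. Along the path the bonds change in one stage.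

Past the transition state, the same two pairs are the atoms to watch: N8 with C1, N4 with C5. 74% of the way along the stretch of the path in which the bonds change, the electronic energy at B3LYP-D3(BJ)/def2-SVP in the gas phase lies 7.7 kcal/mol above the complex of the two partners; N8-C1 measures 1.87 Å (bond order 0.69), N4-C5 measures 1.76 Å (0.75). From the point at 74% of that stretch the energy has 30.6 kcal/mol yet to fall to the minimum at the product end of the path. The whole step comes out with a -22.9 kcal/mol reaction energy in electronic energy between the minima at the two ends of the path at B3LYP-D3(BJ)/def2-SVP in the gas phase.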